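`COc1ccc([C:4]2=[CH:5][CH2:9][O:6][S@@:2](=O)[CH2:1]2)cc1`

The bonds to be broken are C1-S2 and C9-O6, and the reaction as drawn is `COc1ccc([C:4]2=[CH:5][CH2:9][O:6][S@@:2](=O)[CH2:1]2)cc1>>COc1ccc([C:4]([CH:5]=[CH2:9])=[CH2:1])cc1.O=[S:2]=[O:6]`. As drawn, from left to right, this step is a retro-hetero-Diels-Alder loss of sulfur dioxide from a sultine to a diene.

The reactant, `COc1ccc([C:4]2=[CH:5][CH2:9][O:6][S@@:2](=O)[CH2:1]2)cc1`, is a single molecule built on a ring of six atoms as drawn, running C1, S2, O6, C9, C5, C4. The ring holds one carbon-carbon double bond, between C4 and C5. C4 carries a para-methoxyphenyl group, C5 carries one hydrogen, and C1 and C9 are methylene carbons, one bound to sulfur and one to oxygen. S2 bears a second oxygen outside the ring, doubly bonded, and S2 is drawn as a stereocentre with a defined configuration.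

The product side holds two molecules. One is `[CH2:9]=[CH:5][C:4](=[CH2:1])c1ccc(OC)cc1`, an open-chain diene with the para-methoxyphenyl group on C4 and with C1 and C9 as its two terminal methylene carbons. The other is `O=[S:2]=[O:6]`, sulfur dioxide, in which S2 keeps O6 and the second oxygen and is a stereocentre no longer.

Breaking C1-S2 detaches sulfur from the carbon chain at one end, and breaking C9-O6 detaches oxygen at the other. No pair of atoms is joined on the product side that was not already joined in the reactant: the new bonding lies in bond order alone. C1-C4 rises to a double bond, and C5-C9 rises to a double bond. C4-C5 drops to a single bond. O6-S2 rises to a double bond.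

Both reaction energies are taken between the separate, relaxed molecules of the two sides, the reactant side's energy being taken off the product side's; everything here is at B3LYP-D3(BJ)/def2-SVP in the gas phase, the geometries and harmonic frequencies too; throughout this class one molecule becomes two; 298.15 K, every species an ideal gas at 1 atm. The correction of this step is -16.2 kcal/mol: its reaction energy is 16.7 kcal/mol in electronic energy and 0.5 kcal/mol in free energy. -13.6 kcal/mol is the entropy term by itself: splitting one molecule into two trades vibration for translation and rotation; the rest of the correction, -2.6 kcal/mol, is zero-point energy and thermal enthalpy. Over all 8,144 computed steps in which one molecule becomes two, whatever their class, none larger than 24 non-hydrogen atoms, the correction has a median of -15.1 kcal/mol, and four in five lie between -17.1 kcal/mol and -13.3 kcal/mol; for a similar step of a class not counted here: take 15.1 kcal/mol off its electronic reaction energy; margin 2.0 kcal/mol. That margin comes from the steps counted, most of which lose a small molecule, and does not hold for every class: many steps that split a molecule take off about 18 kcal/mol. Counting this class alone, 326 steps give a median correction of -16.3 kcal/mol, four in five between -17.0 kcal/mol and -15.7 kcal/mol; the step told here stands inside that range. To estimate the reaction energy in free energy of a further step of this class, take 16.3 kcal/mol off its electronic reaction energy and allow 0.7 kcal/mol, as far as that range reaches from the median; both margins are on the correction between the two kinds of energy, neither on the level's own error. On this step the coarser rule gives 1.6 kcal/mol against 0.5 kcal/mol computed: 1.1 kcal/mol apart, inside the coarser rule's margin of 2.0 kcal/mol. By the class's rule the estimate is 16.7 kcal/mol less 16.3 kcal/mol, or 0.4 kcal/mol: a gap of 0.1 kcal/mol to the computed 0.5 kcal/mol, inside that rule's margin of 0.7 kcal/mol; the nearer estimate is the class's. The def2-SVP basis is too small for the bonds of oxidised sulfur. B3LYP-D3(BJ)/def2-SVP puts this step's electronic reaction energy too high: on the same geometries ωB97M-V/def2-TZVP gives +10.1 kcal/mol. In free energy that makes -6.1 kcal/mol, which is downhill, not uphill.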